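Look first at what sits on the reacting atoms. In the azide `N#CC[N:7]=[N+:9]=[N-:5]`, N7 carries a cyanomethyl group, N9 is the central nitrogen and N5 is the free end. In the enol ether `CO[CH:1]=[CH2:6]`, C1 bears the methoxy group and C6 is an unsubstituted methylene end. Which bonds must be made? N7-C6 forms and N5-C1 forms, and C6-C1 and N7-N9 each drop to a single bond. The product is `CO[C@H]1CN(CC#N)N=N1`, and the reacting atoms form a ring of five atoms at the transition state.

What would you expect before any number? The forecaster reasoned that the methoxy group makes the alkene rich in electrons, with its greatest occupied-orbital weight on the methylene end. It reasoned that the cyanomethyl group pulls electrons from the azide, whose empty orbital should weigh heaviest on the free nitrogen. The forecaster concluded that the pairing drawn here is the mismatched one, so the climb should lie somewhat above that of an azide with a plain alkene. For the reaction energy, the forecaster argued that trading two pi bonds for two sigma bonds should release much energy.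

Now the convention: the level is ωB97M-V/def2-TZVP//B3LYP-D3(BJ)/def2-SVP in the gas phase and the energies are given in electronic energy, unless something else is named; a barrier is counted from the separated molecules. The saddle point then stands at a barrier of 22.4 kcal/mol in electronic energy above the separated molecules at ωB97M-V/def2-TZVP//B3LYP-D3(BJ)/def2-SVP in the gas phase. On the height of that climb, the blind forecast of 21.5 kcal/mol for the barrier in electronic energy above the separated molecules at ωB97M-V/def2-TZVP//B3LYP-D3(BJ)/def2-SVP in the gas phase lies 0.9 kcal/mol under the calculated value and counts as a hit. The blind forecast of -32.0 kcal/mol for the reaction energy in electronic energy between the separate, relaxed molecules of the two sides at ωB97M-V/def2-TZVP//B3LYP-D3(BJ)/def2-SVP in the gas phase lies 0.6 kcal/mol under the calculated value and counts as a hit.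

Is that the only way to quote the climb? Walk through the kinds of energy. With vibrations at their ground level, going from electronic energy to electronic energy with zero-point energy at B3LYP-D3(BJ)/def2-SVP in the gas phase moves the barrier, counted from the separated molecules, by 0.6 kcal/mol, which counts as about the same. The enthalpy of activation is the heat content of the transition state minus that of the starting point, thermal terms included. For this step, going from electronic energy to enthalpy at B3LYP-D3(BJ)/def2-SVP in the gas phase moves the barrier, counted from the separated molecules, by 0.2 kcal/mol, which counts as about the same. The free energy is another matter, and you get a barrier of 35.0 kcal/mol in free energy (harmonic, 1 atm) above the separated molecules at ωB97M-V/def2-TZVP//B3LYP-D3(BJ)/def2-SVP in the gas phase. Treating the soft vibrations differently leaves a barrier of 35.7 kcal/mol in free energy (low modes after Grimme, 1 atm) above the separated molecules at ωB97M-V/def2-TZVP//B3LYP-D3(BJ)/def2-SVP in the gas phase. Change the standard state and you find a barrier of 33.1 kcal/mol in free energy (harmonic, 1 M) above the separated molecules at ωB97M-V/def2-TZVP//B3LYP-D3(BJ)/def2-SVP in the gas phase.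

From where do you count? The two partners can meet in a complex, and from that zero the calculation has a barrier of 27.1 kcal/mol in electronic energy above the complex of the two partners at ωB97M-V/def2-TZVP//B3LYP-D3(BJ)/def2-SVP in the gas phase.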